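`Cl/[CH:2]=[CH:4]/[CH:3]=[O:6].CO/[CH:9]=[CH:7]/C`

I need two new bonds, C2-C7 and O6-C9, and the reaction as drawn is `Cl/[CH:2]=[CH:4]/[CH:3]=[O:6].CO/[CH:9]=[CH:7]/C>>CO[C@@H:9]1[O:6][CH:3]=[CH:4][C@@H:2](Cl)[C@H:7]1C`. Nothing breaks outright. C3-O6 drops to a single bond. C2-C4 drops to a single bond, and so does C7-C9. C4-C3 rises to a double bond. I walk the chain: O6, C3, C4, C2. Its two ends are O6 and C2. The alkene carbons are C7 and C9. Chlorine stays on C2, the methyl group stays on C7, and the methoxy group stays on C9. O6 ends up bonded to both C3 and C9, so the product holds a six-membered ring.

As drawn, from left to right, this step is a hetero-Diels-Alder reaction of a heterodiene with an alkene. The group on the alkene carbon without the donor sits under the heterodiene's two inner atoms, and the donor group on the alkene points away from them.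

At the saddle point the reacting atoms form a ring of six atoms, and the shape is endo for the methyl group but exo for the methoxy group. That saddle point and the minima on both sides were optimised at B3LYP-D3(BJ)/def2-SVP. Every other level I use here is a single point on those structures. So I have questions to settle. How high is the barrier at the geometry's own level? What does each of the other levels give for that barrier? What does each give for the reaction energy?

I start at the geometry's own level. what follows is electronic energy at B3LYP-D3(BJ)/def2-SVP in the gas phase, with each barrier counted from the separated molecules, wherever nothing else is named. The calculation gives an 8.9 kcal/mol barrier at B3LYP-D3(BJ)/def2-SVP in the gas phase, in electronic energy, above the separated molecules. For the whole step I get a -36.8 kcal/mol reaction energy at B3LYP-D3(BJ)/def2-SVP in the gas phase, in electronic energy, between the separate, relaxed molecules of the two sides.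

Now the single points, one level at a time. I take B3LYP/6-31G(d) next, since its name stands closest to the geometry's own. The saddle point now carries an 18.2 kcal/mol barrier at B3LYP/6-31G(d)//B3LYP-D3(BJ)/def2-SVP in the gas phase, in electronic energy, above the separated molecules. The step as a whole carries a -28.0 kcal/mol reaction energy at B3LYP/6-31G(d)//B3LYP-D3(BJ)/def2-SVP in the gas phase, in electronic energy, between the separate, relaxed molecules of the two sides. I note the shift. In electronic energy in the gas phase, the change from B3LYP-D3(BJ)/def2-SVP to B3LYP/6-31G(d)//B3LYP-D3(BJ)/def2-SVP raises the barrier, counted from the separated molecules, by 9.3 kcal/mol.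

I move on to PBE0-D3(BJ)/def2-TZVP. What does the same saddle point give there? I find an 11.6 kcal/mol barrier at PBE0-D3(BJ)/def2-TZVP//B3LYP-D3(BJ)/def2-SVP in the gas phase, in electronic energy, above the separated molecules. Beside it stands a -37.8 kcal/mol reaction energy at PBE0-D3(BJ)/def2-TZVP//B3LYP-D3(BJ)/def2-SVP in the gas phase, in electronic energy, between the separate, relaxed molecules of the two sides. In electronic energy in the gas phase, the change from B3LYP-D3(BJ)/def2-SVP to PBE0-D3(BJ)/def2-TZVP//B3LYP-D3(BJ)/def2-SVP raises the barrier, counted from the separated molecules, by 2.7 kcal/mol.

One level remains, ωB97X-D/6-311+G(d,p). Here the saddle point comes out with a 15.1 kcal/mol barrier at ωB97X-D/6-311+G(d,p)//B3LYP-D3(BJ)/def2-SVP in the gas phase, in electronic energy, above the separated molecules. The two sides of the step are separated by a -35.8 kcal/mol reaction energy at ωB97X-D/6-311+G(d,p)//B3LYP-D3(BJ)/def2-SVP in the gas phase, in electronic energy, between the separate, relaxed molecules of the two sides. I close with the shift. In electronic energy in the gas phase, the change from B3LYP-D3(BJ)/def2-SVP to ωB97X-D/6-311+G(d,p)//B3LYP-D3(BJ)/def2-SVP raises the barrier, counted from the separated molecules, by 6.2 kcal/mol.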